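Take this reaction, `N#CC[N:9]=[N+:6]=[N-:3].C=CC[CH:5]=[CH2:7]>>C=CC[C@H:5]1[N:9](CC#N)[N:6]=[N:3][CH2:7]1`: N9-C5 and N3-C7 have to be made, and no bond has to break outright. What else changes, then? N9-N6 drops to a single bond, and C5-C7 drops to a single bond. N6-N3 is a double bond on both sides of the arrow as drawn.

Who are the two partners? On the left stands an organic azide: a chain of three nitrogens, N9, N6 and N3, with a cyanomethyl group on N9. As drawn, N6 carries a formal plus charge and N3 a formal minus charge. The other molecule is a diene, two terminal alkenes joined through one methylene group, and only one of those alkenes reacts, the one made of C5 and C7. C7 is its methylene end, and C5 carries the rest of the chain, an allyl group.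

Which end of the azide meets which end of the alkene? The labels tell you. N9, the nitrogen with the cyanomethyl group, bonds to C5, the carbon with the allyl group. N3, the terminal nitrogen, bonds to the methylene end C7.

Now walk round the product: C5, N9, N6, N3, C7 and back to C5, a ring of five atoms with three nitrogens in a row. Both formal charges are gone. N9 now has three single bonds, to N6, to C5 and to the cyanomethyl group, and C5 has become a stereocentre bearing N9, C7, the allyl group and a hydrogen.

N9-C5 and N3-C7 form in the same step, and at its saddle point the reacting atoms N9, N6, N3, C7 and C5 form a ring of five atoms. How high is the barrier to that step?

Each number in a solvent rests on single points at the gas-phase geometries, in electronic energy at B3LYP-D3(BJ)/def2-SVP, and is set against the gas phase; the barrier is counted from the complex of the two partners; up to 0.5 kcal/mol counts as about the same. For this step the calculation gives a barrier of 16.8 kcal/mol in the gas phase. The cyano group stays as drawn on both sides of the arrow. For acetonitrile, the conductor-like model raises the barrier by 0.5 kcal/mol; SMD leaves it unchanged to the tenth of a kcal/mol: both count as about the same as in the gas phase. The terminal alkene of the allyl group stays as drawn as well. For toluene, the conductor-like model raises the barrier by 0.4 kcal/mol; SMD lowers it by 0.2 kcal/mol: both count as about the same as in the gas phase. In the conductor-like model the barrier comes out about the same in acetonitrile and in toluene: 0.1 kcal/mol apart. By charge is meant the IAO charge. The labelled atoms are the azide nitrogens N9, N6 and N3 and the alkene carbons C5 and C7: N9-C5 and N3-C7 form, N9-N6 and C5-C7 drop to single bonds, and N6-N3 is drawn double on both sides. Signs aside, the labelled atoms bear 0.29 e less charge at the transition state than at the reactant end of the path. Take 100 steps computed alike whose labelled atoms bear over 0.10 e less charge, signs aside, at the transition state: acetonitrile in the conductor-like model lowers the barrier in 31 of them, leaves it about the same in 36 and raises it in 33; this step is among the 36 with about the same barrier; in SMD acetonitrile leaves this step's barrier about the same.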